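In `CC(C)(C)/[CH:3]=[CH:2]/[CH2:1][O:4][C:7](C(Cl)(Cl)Cl)=[NH:6]>>CC(C)(C)[C@H:3]([CH:2]=[CH2:1])[NH:6][C:7](C(Cl)(Cl)Cl)=[O:4]`, N6-C3 has to form and O4-C1 has to break. As drawn, from left to right, this step is a [3,3]-sigmatropic rearrangement of an allylic imidate to an amide (the Overman type).

The reactant is an open chain, the trichloroacetimidate of an allylic alcohol. At one end stands C7, which carries a trichloromethyl group, a double bond to N6 and a single bond to O4. N6 carries one hydrogen. O4 links this unit to C1, a methylene carbon. C1 is bonded to C2, and C2 is bonded to C3 by a double bond, drawn trans. C2 and C3 each carry one hydrogen, and C3 also carries a tert-butyl group, the one branch in the three-carbon part of the chain.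

The nitrogen ends up on the carbon with the tert-butyl group: N6-C3 forms. The oxygen leaves the methylene carbon: O4-C1 breaks. In the carbon chain, C1-C2 rises to a double bond and C2-C3 drops to a single bond. In the other unit, C7-O4 rises to a double bond and N6-C7 drops to a single bond. Every hydrogen stays on its atom. At the saddle point the reacting atoms C1, C2, C3, O4, C7 and N6 form a ring of six atoms, in a chair shape.

The product is a trichloroacetamide with a new terminal vinyl group. Its nitrogen carries one hydrogen, and C3 is now a stereocentre, drawn as one configuration, bearing the tert-butyl group, a hydrogen, N6 and C2.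

Electronic energies in the gas phase, barriers from the reactant at its lowest located minimum; both levels on geometries from B3LYP-D3(BJ)/def2-SVP. From B3LYP-D3(BJ)/def2-SVP to B3LYP-D3(BJ)/def2-TZVP this step's barrier goes from 28.3 kcal/mol to 26.9 kcal/mol: by -1.4 kcal/mol. In its class, 85 steps computed alike, the same change comes to -1.3 kcal/mol in the median and to between -2.3 kcal/mol and -0.1 kcal/mol in eight of ten: this step lies inside that span. The barrier at B3LYP-D3(BJ)/def2-SVP with the class's median added came within 1.2 kcal/mol of the barrier at B3LYP-D3(BJ)/def2-TZVP in eight of ten or more of these steps: allow for as much on a next step of the class. Tried on this step: 27.0 kcal/mol expected, 26.9 kcal/mol found at B3LYP-D3(BJ)/def2-TZVP: off by 0.1 kcal/mol, inside the allowance.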